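Look at the drawing with me before anything else. The reactant is `C[NH:6][C:9](C)(C)[CH2:8][O:4]O`, the product `C[NH:6][CH2:8][C:9](C)(C)[O:4]O`. C9 carries two methyl groups and the nitrogen N6, which bears a methyl group and a hydrogen of its own. Next to C9 sits C8, a methylene carbon, and on it the oxygen O4 of a hydroperoxy group. In the product the two groups have swapped carbons. What has to happen for that? C8-N6 forms and C9-O4 forms, while C8-O4 breaks and C9-N6 breaks. The four reacting atoms, N6, C9, C8 and O4, make up a ring of four atoms at the transition state.

What would you say with the structures alone in front of you? A forecaster tried just that. The forecaster pictured nitrogen and oxygen trading places across the two carbons in one coupled event, so it expected a single transition state with nothing hidden along the way. The forecaster judged the nitrogen, with its lone pair, to be the better bridging atom. It reasoned that N6 would lean over to C8 while still attached to C9, so the new bond to C8 should change sooner than the old bond to C9. The forecaster thought reactant and product should be close in energy, so the transition state should sit near the middle of the path. For the height, the forecaster argued that four partly changed bonds and the lack of any stabilising group should make the step costly.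

Now walk the path from the reactant end. Two conventions come with us: barriers are counted from the minimum at the reactant end of the path; unless something else is named they are given in electronic energy, in the gas phase, at B3LYP-D3(BJ)/def2-SVP; and bond orders are Wiberg bond orders in the IAO basis.

Where do the atoms around C8 stand partway up the climb? Watch the oxygen and the nitrogen on that carbon: 24% into the stretch of the path in which the bonds change, the electronic energy at B3LYP-D3(BJ)/def2-SVP in the gas phase stands at 57.8 kcal/mol above the minimum at the reactant end of the path; C8-N6 is 1.86 Å long (bond order 0.38), C9-O4 is 2.57 Å long (0.01), C8-O4 is 2.00 Å long (0.49), C9-N6 is 1.53 Å long (0.87).

Turn next to C9 and to the region of the top. Keep an eye on the bond from C9 to nitrogen and on the distance from C9 to oxygen: 49% into that stretch the energy stands at 73.3 kcal/mol; C8-N6 is 1.57 Å long (bond order 0.79), C9-O4 is 2.45 Å long (0.10), C8-O4 is 2.33 Å long (0.10), C9-N6 is 1.71 Å long (0.63).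

Where is the top itself? The transition state comes at 48% of the stretch of the path in which the bonds change. On its position, the blind forecast that the transition state would be central holds: judged by how far the bond changes have come, the transition state is central.

Do the four bonds change as one, or in sequence? On the oxygen side, along the path C8-O4 changes before C9-O4. For the two bonds of nitrogen, the blind forecast that C8-N6 would change before C9-N6 along the path holds: along the path C8-N6 changes before C9-N6.

And the shape of the profile? The forecast that the path would run in one stage holds: the path has a single stage.

How high is the climb? For this swap the calculation gives a barrier of 73.4 kcal/mol in electronic energy above the minimum at the reactant end of the path at B3LYP-D3(BJ)/def2-SVP in the gas phase. A second energy evaluation on the same geometries yields a barrier of 70.9 kcal/mol in electronic energy above the minimum at the reactant end of the path at ωB97M-V/def2-TZVP//B3LYP-D3(BJ)/def2-SVP in the gas phase. That leaves the height: the blind forecast of 52.0 kcal/mol for the barrier in electronic energy above the minimum at the reactant end of the path at B3LYP-D3(BJ)/def2-SVP in the gas phase lies 21.4 kcal/mol under the calculated value.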